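Reading the groups around the labelled atoms in `c1cncc(c1)C1=NN(C(c2ccc(s2)-c2ccccn2)=O)[C@H](C1)c1ccc([c:7]c1OC[CH:5]=[CH2:8])F>>c1c(sc(C(=O)N2N=C(C[C@@H]2c2ccc([c:7]3[C@H:5](COc32)[CH2:8])F)c2cccnc2)c1)-c1ccccn1`: C7 is the ring carbon with the open valence, flanked by the carbon bearing fluorine and the carbon bearing the allyloxy oxygen. C5 is the internal alkene carbon, joined to the methylene next to that oxygen, and C8 is the terminal methylene. C5-C7 forms, and C8-C5 turns into a single bond. The product carries the open valence on C8.

The change drawn is a closure of a five-membered ring by an aryl radical at an allyl group.

The forecaster reasoned that the aryl radical would be very reactive because its unpaired electron is poorly stabilised. It expected a strongly exothermic step, since a strong bond to an aromatic carbon forms and only the alkene pi bond is lost. An early transition state should follow from that. The fluorine should make the radical slightly more electrophilic. The forecaster thought the tether and the angle of approach would raise the barrier slightly above that of an intermolecular addition. It expected C5-C7 to be long at an early transition state, but it reasoned that the ring would pull the bond somewhat tighter than in an open addition.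

Now the saddle point. The computed structure shows C5-C7 at 2.33 Å in the transition structure, alongside C8-C5 measuring 1.34 Å at the transition state. For scale, the two minima give C8-C5 measuring 1.32 Å at the reactant end and C8-C5 measuring 1.48 Å in the path's last minimum, with a C5-C7 separation of 1.52 Å at the product end. On the forming bond: the blind forecast of 2.32 Å for C5-C7 in the transition state was 0.01 Å too short.

How high is the climb? For the energies, barriers start from the path's first minimum, in gas-phase electronic energy. The energies and structures were computed with a neural network potential, OrbMol v2. The calculation returns a barrier that comes to 2.0 kcal/mol. The blind forecast of 5.5 kcal/mol for the barrier came out 3.5 kcal/mol too high. The barrier comes from one initial conformer.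

Where does the step finish? The optimised structures yield a reaction energy of -35.3 kcal/mol between the minima at either end. The potential mimics ωB97M-V/def2-TZVPD.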